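Take a ring of four nitrogens and one carbon that can throw out dinitrogen, and replace a propanoyl group on its aryl substituent with an ethoxy group: what happens to the barrier? The ethoxy member is drawn as `CCOc1cccc(-[n:6]2[n:4][n:5][c:8](C)[n:1]2)c1>>CCOc1cccc([N-:6][N+:1]#[C:8]C)c1.[N:4]#[N:5]`. The propanoyl member starts from `CCC(=O)c1cccc(-n2nnc(C)n2)c1`, and the drawn change in its ring is the same.

Start with the drawing. The five-membered ring carries the aryl group on one nitrogen and a methyl group on its carbon. In the step, C8-N5 breaks and N6-N4 breaks. N4 and N5 leave as `[N:4]#[N:5]`. What remains is an open chain: N6 on the aryl ring, joined to N1, joined to C8 with its methyl group. In the products, C8-N1 and N4-N5 are both drawn as triple bonds.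

Now the one change. The ethoxy group joins the aryl ring through oxygen, the propanoyl group through its carbonyl carbon. Either group stands meta to the ring carbon that carries N6. It sits on no atom that changes its bonds, and on no neighbour of one.

That leaves two things to ask. Does a group this far out move the barrier at all, and in which direction? And what of the transition state in each member?

Before any numbers, the ground rules: unless something else is named, an energy here is an electronic energy at ωB97M-V/def2-TZVP on geometries from B3LYP-D3(BJ)/def2-SVP in the gas phase, and a barrier is counted from the minimum at the reactant end of the path. For this pair of compounds, going from the propanoyl member to the ethoxy member raises the barrier in electronic energy above the minimum at the reactant end of the path at ωB97M-V/def2-TZVP//B3LYP-D3(BJ)/def2-SVP in the gas phase by 1.5 kcal/mol, from 45.6 kcal/mol to 47.1 kcal/mol.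

Next, the saddle point of each member, bond by bond. Bond orders are Wiberg bond orders in the IAO basis, at B3LYP-D3(BJ)/def2-SVP. N6-N4 is the bond on the nitrogen that carries the aryl ring, the place to begin when the change sits on that ring. C8-N5 is the other breaking bond, on the carbon with the methyl group. How far has each one come in the ethoxy member, how far in the propanoyl member, and how evenly do the two go? Set side by side, the two members are about the same in the mean share of their change in bond order that the two breaking bonds have made, the share of its change in bond order that C8-N5 has made, the share of its change in bond order that N6-N4 has made and the synchronicity, all at the transition state.

And where along the path does the saddle point sit? In the calculation, the transition state is late in both members.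

The products are the open chain and dinitrogen in each case. For the end of the step, the reaction energy in electronic energy between the minima at the two ends of the path at ωB97M-V/def2-TZVP//B3LYP-D3(BJ)/def2-SVP in the gas phase for the propanoyl member, 18.4 kcal/mol, is lower than that for the ethoxy member, 20.7 kcal/mol.

One more pair of numbers comes from the calculation that supplied the structures. The propanoyl member has a 38.2 kcal/mol barrier in electronic energy above the minimum at the reactant end of the path at B3LYP-D3(BJ)/def2-SVP in the gas phase for the propanoyl member. The ethoxy member has a 39.7 kcal/mol barrier in electronic energy above the minimum at the reactant end of the path at B3LYP-D3(BJ)/def2-SVP in the gas phase for the ethoxy member.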